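Which molecules stand on the two sides of this step, and which bonds between its labelled atoms are gone and which are new? In the step as drawn, `C[C:8]1=[CH:7][CH2:10][S:6](=O)(=O)[CH2:4][CH:5]=[C:1]1c1ccco1>>C/[C:8]([CH:7]=[CH2:10])=[C:1](\c1ccco1)[CH:5]=[CH2:4].O=[S:6]=O`, sulfur S6 carries two doubly bonded oxygen atoms, and its two carbon neighbours, C4 and C10, are both methylene groups; next to these stand C5 and C7, each a ring carbon with one hydrogen. The step drawn here, read from left to right, is a cheletropic loss of sulfur dioxide from a 2,7-dihydrothiepine 1,1-dioxide to a hexa-1,3,5-triene whose middle double bond is cis along the chain. In the triene that forms, the chain runs cis through the middle double bond, so the two other groups on that bond, one of them a methyl group, stand cis to each other; whether the bond is labelled E or Z depends only on the priority ranks of its groups. The left side is one molecule, `C[C:8]1=[CH:7][CH2:10][S:6](=O)(=O)[CH2:4][CH:5]=[C:1]1c1ccco1`, a seven-membered ring of six carbons and one sulfur. Its ring runs S6, C4, C5, C1, C8, C7, C10 and back to S6, with double bonds drawn between C1 and C5 and between C7 and C8. C1 bears a furan ring, joined through the carbon beside the furan oxygen, and C8 bears a methyl group. The right side holds two molecules. One is the open chain `[CH2:10]=[CH:7]/[C:8](C)=[C:1](\[CH:5]=[CH2:4])c1ccco1`, six carbons long, in the sequence C4, C5, C1, C8, C7, C10, with a methylene group at each end. The other is `O=[S:6]=O`, in which S6 is bonded to two oxygen atoms and to no carbon. Two bonds break: C10-S6 breaks and C4-S6 breaks. No bond appears on the right side between atoms that are unbonded on the left. Within the carbon chain, C10-C7 rises to a double bond, C8-C1 rises to a double bond and C5-C4 rises to a double bond. C7-C8 drops to a single bond, and C1-C5 drops to a single bond. A reaction energy is the difference between the separate, relaxed molecules of the two sides; both levels are run on one set of geometries, from B3LYP-D3(BJ)/def2-SVP; the energies are electronic, in the gas phase. This step's reaction energy is 17.9 kcal/mol at B3LYP-D3(BJ)/def2-SVP and 21.4 kcal/mol at B3LYP-D3(BJ)/def2-TZVP, a shift of +3.5 kcal/mol. In this class, with 137 steps counted, the median shift is +3.2 kcal/mol and eight of ten fall between +1.7 kcal/mol and +3.9 kcal/mol; among those counted, this step lies inside that span. For a further step in this class, add 3.2 kcal/mol to its reaction energy at B3LYP-D3(BJ)/def2-SVP to estimate the one at B3LYP-D3(BJ)/def2-TZVP, with a margin of 1.5 kcal/mol, that span's farthest reach from its median; the margin tells how well the one level can stand in for the other in this class, not how accurate either is. This step by the rule: 17.9 kcal/mol plus 3.2 kcal/mol comes to 21.1 kcal/mol; the calculation at B3LYP-D3(BJ)/def2-TZVP has 21.4 kcal/mol; the two values lie 0.3 kcal/mol apart, inside the margin; without the median shift the two values lie 3.5 kcal/mol apart.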